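The forecaster saw the structures and the bonds that change, along with the level and the medium. Every number of the calculation stayed hidden from it. Here is the step as drawn: `Fc1c(F)c(F)c([N:4]=[N+:1]=[N-:9])c(F)c1F.FC(F)C[C:5]#[CH:8]>>Fc1c(F)c(F)c(-[n:4]2[n:1][n:9][c:5](CC(F)F)[cH:8]2)c(F)c1F`. As drawn, from left to right, this step is a 1,3-dipolar cycloaddition of an azide to an alkyne. Partner A is `[N-:9]=[N+:1]=[N:4]c1c(F)c(F)c(F)c(F)c1F`, which bears N1, N4 and N9, and partner B is `[CH:8]#[C:5]CC(F)F`, which bears C5 and C8.

Reading the drawing, N4 carries the pentafluorophenyl ring, N1 stands in the middle of the azide chain and N9 sits at its free end. C8 is the terminal alkyne carbon with its hydrogen, and C5 carries the difluoroethyl chain. Two bonds form, N4-C8 and N9-C5. The product has a five-membered ring of three nitrogens and two carbons.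

The forecaster reasoned that the pentafluorophenyl ring would pull density out of the azide and lower its acceptor orbital. It expected neither orbital gap to be small. It thought that the linear azide and the alkyne would both have to bend at a real cost. It reasoned that the entropy lost on bringing two molecules together would come on top of that electronic cost. The forecaster reasoned that neither partner should be strongly polarised, so the two forming bonds should be long and close in length. It reasoned that C8 should be the more nucleophilic alkyne carbon, so N4-C8 should be somewhat shorter than N9-C5. The forecaster pictured bond formation as advanced at both ends with the ring still open, and it concluded that the transition state would be central.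

Now to the calculation, starting with the saddle point itself. The optimised structure has N4-C8 at 2.21 Å at the transition state. The forecast of 2.18 Å for N4-C8 was 0.03 Å too short, which counts as a hit. Across the other pair of atoms stands N9-C5 at 2.14 Å. The forecast of 2.28 Å for N9-C5 was 0.14 Å too long, which counts as a hit. The guess that N4-C8 would be shorter than N9-C5, however, does not hold. For scale, the drawn product has N4-C8 at 1.36 Å at the product end of the path and N9-C5 at 1.37 Å.

How far have the bonds come at that point? By bond order is meant the Wiberg bond order in the IAO basis, by charge the IAO charge, at B3LYP-D3(BJ)/def2-SVP. The computed structure has an N4-C8 bond order of 0.27 at the transition state and an N9-C5 bond order of 0.31. The two partners keep an N1-N9 bond order of 2.11 and a C8-C5 bond order of 2.52. On average the two forming bonds stand at 23% of their change in bond order. The blind forecast that the transition state would be central does not hold: this is an early transition state.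

Some charge crosses between the two molecules on the way up. Here partner B has given up 0.08 e of charge at the transition state, and partner A has taken up 0.08 e of charge at the transition state. On the frontier orbitals, the gap from the HOMO of partner B to the LUMO of partner A at B3LYP-D3(BJ)/def2-SVP, 6.0 eV, is smaller than the gap from the HOMO of partner A to the LUMO of partner B at B3LYP-D3(BJ)/def2-SVP, 7.6 eV.

What does it cost to reach this structure? The setting, unless another is named: free energy (harmonic, 1 M), ωB97M-V/def2-TZVP//B3LYP-D3(BJ)/def2-SVP, the gas phase, with a barrier measured from the separated molecules. The bending work comes first in the accounts: the electronic distortion energy of partner A at B3LYP-D3(BJ)/def2-SVP in the gas phase, 19.5 kcal/mol, is larger than that of partner B, 7.8 kcal/mol. Against that work stands the attraction between the partners, and the 19.5 kcal/mol of electronic energy to distort partner A, the 7.8 kcal/mol of electronic energy to distort partner B and the electronic interaction energy of -15.8 kcal/mol between them add up to the barrier of 11.5 kcal/mol in electronic energy above the separated molecules at B3LYP-D3(BJ)/def2-SVP in the gas phase. Over the whole step, the calculation has a reaction energy of -55.9 kcal/mol in free energy (harmonic, 1 M) between the separate, relaxed molecules of the two sides at ωB97M-V/def2-TZVP//B3LYP-D3(BJ)/def2-SVP in the gas phase. Now the barrier that a chemist planning this step would ask about. One set of structures, the saddle point and the minima on both sides as optimised at B3LYP-D3(BJ)/def2-SVP, gives a barrier in free energy (harmonic, 1 M) above the separated molecules in the gas phase of 22.0 kcal/mol at B3LYP-D3(BJ)/def2-SVP, 20.7 kcal/mol at B3LYP-D3(BJ)/6-31G(d), 25.9 kcal/mol at B3LYP-D3(BJ)/def2-TZVP, 30.6 kcal/mol at ωB97X-D/def2-TZVP and 28.4 kcal/mol at ωB97M-V/def2-TZVP. The blind forecast of 34.0 kcal/mol for the barrier in free energy (harmonic, 1 M) above the separated molecules at ωB97M-V/def2-TZVP//B3LYP-D3(BJ)/def2-SVP in the gas phase was 5.6 kcal/mol too high.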